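Question: a diethylboryl group sits on a five-membered carbon ring that also bears a bromine; to which of its two ring neighbours does the boron shift, and what barrier does each shift have?

The reactant is `CC[B:3](CC)[C@H:8]1[CH:1]=[CH:4][CH:6]=[C:7]1Br`. Its ring has five carbons. C8 is the one saturated ring carbon, and it bears a hydrogen and the boron atom B3 with its two ethyl groups. C8 has two ring neighbours. C1 bears a hydrogen and is double-bonded to C4. C7 bears the bromine and is double-bonded to C6. C4 and C6 are joined by a single bond and carry one hydrogen each.

Two shifts start from here, and both break B3-C8. In the shift away from the group, the group being the bromine, B3-C1 forms: `CC[B:3](CC)[C@H:8]1[CH:1]=[CH:4][CH:6]=[C:7]1Br>>CC[B:3](CC)[C@@H:1]1[CH:8]=[C:7](Br)[CH:6]=[CH:4]1`. In its product C1 is the saturated carbon and bears boron, C7 keeps the bromine, and the ring double bonds stand at C8-C7 and C4-C6. The shift onto the substituted carbon forms B3-C7: `CC[B:3](CC)[C@@H:8]1[CH:1]=[CH:4][CH:6]=[C:7]1Br>>CC[B:3](CC)[C:7]1(Br)[CH:8]=[CH:1][CH:4]=[CH:6]1`. Here C7 ends up saturated and bears both boron and bromine, with the ring double bonds at C8-C1 and C6-C4. The two shifts share the bond that breaks and differ in the bond that forms. Their reactants are drawn as mirror images, but either enantiomer can take either path.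

The forecaster pictured the same event on both paths, with boron sliding across a ring bond. It reasoned that the destination carbon would have to push electron density toward boron. It reasoned that bromine should withdraw electrons through the bonds and make C7 a poorer donor than C1. It argued that boron and bromine on one saturated carbon would sit uncomfortably close, and that some of this would already appear in the transition state. The forecaster expected that the path forming B3-C1 would have the lower barrier. It judged that the gap between the two barriers would be noticeable but not dramatic.

In the calculation, the level is ωB97M-V/def2-TZVP//B3LYP-D3(BJ)/def2-SVP in the gas phase, the energies are given in electronic energy and a barrier is counted from the reactant at its lowest located minimum, unless something else is named. On the heights of the two barriers, the blind forecast that the shift away from the group path would have the lower barrier holds: the barrier in electronic energy above the reactant at its lowest located minimum at ωB97M-V/def2-TZVP//B3LYP-D3(BJ)/def2-SVP in the gas phase on the shift onto the substituted carbon path, 8.8 kcal/mol, is higher than that on the shift away from the group path, 4.4 kcal/mol. The barrier in electronic energy above the reactant at its lowest located minimum at ωB97M-V/def2-TZVP//B3LYP-D3(BJ)/def2-SVP in the gas phase of the shift onto the substituted carbon path lies 4.4 kcal/mol above that of the shift away from the group path. The shift away from the group path is favoured over the shift onto the substituted carbon path, of the paths computed. As to the size of this gap, the blind forecast of 2.5 kcal/mol for the gap by which the shift away from the group path would lie below the other, both barriers taken in electronic energy above the reactant at its lowest located minimum at ωB97M-V/def2-TZVP//B3LYP-D3(BJ)/def2-SVP in the gas phase, came out 1.9 kcal/mol too small, which counts as a hit.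

The transition states come next. The bond orders are of Wiberg's kind, in the IAO basis, at B3LYP-D3(BJ)/def2-SVP. Boron's contacts to the ring are the place to start: B3-C1 at the transition state of the shift away from the group path, 1.78 Å, and B3-C8, 1.79 Å, are about the same. The other shift has its own pair of contacts: B3-C7 at the transition state of the shift onto the substituted carbon path, 1.81 Å, and B3-C8, 1.81 Å, are about the same. As for the position along the path, the transition state is central in both paths. Set side by side, the two paths are about the same in the B3-C8 distance, the mean share of their change in bond order that the two forming and breaking bonds have made and the synchronicity, all at the transition state.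

The end points of the two shifts are the remaining contrast: the reaction energy in electronic energy between the reactant and the product, each at its lowest located minimum at ωB97M-V/def2-TZVP//B3LYP-D3(BJ)/def2-SVP in the gas phase on the shift away from the group path, 1.0 kcal/mol, is lower than that on the shift onto the substituted carbon path, 3.2 kcal/mol. A second pair of barriers stands beside the first: the barrier in electronic energy above the reactant at its lowest located minimum at B3LYP-D3(BJ)/def2-SVP in the gas phase on the shift away from the group path, 4.9 kcal/mol, is lower than that on the shift onto the substituted carbon path, 9.7 kcal/mol.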